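Start with the bonds that have to be made and broken, and read them off this drawing: `CC[C:6](=O)[O:4]/[C:8](C)=[N:9]/c1ccccc1>>CC[C:6](=O)[N:9](c1ccccc1)[C:8](C)=[O:4]`. N9-C6 forms and O4-C6 breaks. What else changes? C8-O4 rises to a double bond, and C8-N9 drops to a single bond. Look at the atoms on the left. C6 is the carbonyl carbon of the propanoyl group and is bonded to O4. C8 carries a methyl group and is double-bonded to N9, and N9 carries the phenyl ring. On the right, C6 is bonded to N9, and O4 is a carbonyl oxygen on C8.

The step drawn here, read from left to right, is a Mumm rearrangement.

Now the questions for today. How high is the saddle point between these two ends? Which kind of energy are you quoting when you say "the barrier"? From which point do you count? And where does the step lead?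

We need a convention. The setting, unless another is named: electronic energy, ωB97M-V/def2-TZVP//B3LYP-D3(BJ)/def2-SVP, the gas phase, with a barrier measured from the reactant at its lowest located minimum.

So what do you get from the bare electronic energy? The calculation arrives at a barrier that comes to 20.5 kcal/mol in electronic energy above the reactant at its lowest located minimum at ωB97M-V/def2-TZVP//B3LYP-D3(BJ)/def2-SVP in the gas phase. The next rung of the ladder carries a barrier that comes to 20.0 kcal/mol in electronic energy with zero-point energy above the reactant at its lowest located minimum at ωB97M-V/def2-TZVP//B3LYP-D3(BJ)/def2-SVP in the gas phase. Enthalpy comes next, with a barrier that comes to 19.6 kcal/mol in enthalpy above the reactant at its lowest located minimum at ωB97M-V/def2-TZVP//B3LYP-D3(BJ)/def2-SVP in the gas phase.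

What is the free energy of activation? It is the gap between the saddle point and the starting minimum at a given temperature and standard state, with thermal motion counted in. For this step you can write down a barrier that comes to 21.3 kcal/mol in free energy (harmonic, 1 atm) above the reactant at its lowest located minimum at ωB97M-V/def2-TZVP//B3LYP-D3(BJ)/def2-SVP in the gas phase. Change the standard state and you have a barrier that comes to 21.3 kcal/mol in free energy (harmonic, 1 M) above the reactant at its lowest located minimum at ωB97M-V/def2-TZVP//B3LYP-D3(BJ)/def2-SVP in the gas phase. Now treat the low modes another way, and you reach a barrier that comes to 20.6 kcal/mol in free energy (low modes after Grimme, 1 atm) above the reactant at its lowest located minimum at ωB97M-V/def2-TZVP//B3LYP-D3(BJ)/def2-SVP in the gas phase. The other standard state has a barrier that comes to 20.6 kcal/mol in free energy (low modes after Grimme, 1 M) above the reactant at its lowest located minimum at ωB97M-V/def2-TZVP//B3LYP-D3(BJ)/def2-SVP in the gas phase.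

What does the level used for the geometry say on this point? There, the barrier, counted from the reactant at its lowest located minimum, moves by 0.8 kcal/mol when free energy (harmonic, 1 atm) takes the place of electronic energy at B3LYP-D3(BJ)/def2-SVP in the gas phase: the two values count as about the same.

Now, where does the count begin? The reactant is one molecule, so you have no two partners to separate. The minimum at the reactant end of the path is a starting point of its own. Counted from there, the step has a barrier that comes to 17.8 kcal/mol in electronic energy above the minimum at the reactant end of the path at ωB97M-V/def2-TZVP//B3LYP-D3(BJ)/def2-SVP in the gas phase.

Where does the step lead?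

The step has a -14.6 kcal/mol reaction energy in electronic energy between the minima at the two ends of the path at B3LYP-D3(BJ)/def2-SVP in the gas phase.

The path shows a -13.5 kcal/mol reaction energy in electronic energy between the minima at the two ends of the path at ωB97M-V/def2-TZVP//B3LYP-D3(BJ)/def2-SVP in the gas phase.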